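`[CoH:1]<-1(<-[C-:5]#[O+])(<-[C-:3]#[O+])(<-[C-]#[O+])<-[CH2:4]=[CH:6]1c1ccsc1CN[C@@H]1C[C@@H]2C(C)([C@@H](C2)[C@H]1C)C`

Our organic partner is a vinyl group on a thiophene ring, held side-on by Co1 through C4 and C6. `[CoH:1]<-1(<-[C-:5]#[O+])(<-[C-:3]#[O+])(<-[C-]#[O+])<-[CH2:4]=[CH:6]1c1ccsc1CN[C@@H]1C[C@@H]2C(C)([C@@H](C2)[C@H]1C)C>>[Co:1](<-[C-:3]#[O+])(<-[C-:5]#[O+])(<-[C-]#[O+])[C@@H:6](c1ccsc1CN[C@H]1[C@H](C)[C@H]2C([C@H](C2)C1)(C)C)[CH3:4]`. C6 carries the thiophene, and C4 is the terminal methylene. On the neighbouring ring carbon, a methylene leads to an amine nitrogen that carries a methylated bicyclic group. Arrows in the drawing mark ligand atoms that lend electrons to the metal, and arrows from neighbouring carbons stand together for one side-on hold. Co1 also carries H1, and each carbonyl sits on the metal through its carbon. In the starting complex Co1 carries three carbon monoxide ligands. The change drawn is an insertion of an alkene into a cobalt-hydrogen bond that gives the branched alkyl. H1 and C4 are the atoms we watch. C4-H1 forms, and Co1-H1 and Co1-C4 pass into an agostic contact. This is a single step of the cycle, from a complex treated as already formed. No other reactive group of the molecule was examined. The neural network potential OrbMol v2 supplied both geometries and energies; OrbMol v2 approximates ωB97M-V/def2-TZVPD, and a small network trained at this level on similar steps corrected both geometries and energies. Which spin state do we take? All three points were treated with paired spins, as a singlet. How does the alkene sit against H1 at the outset? The alkene starts lined up with the bond from Co1 to H1. Where does C3 stand relative to H1? At the start C3 stands opposite H1 on Co1, and at the end it stands beside H1. Does the drawing tell the whole story of the end point? At the end H1 and C4 are held by Co1 in an agostic contact that is not drawn. What about forms with the ligands shuffled? Forms with the ligands rearranged were not computed.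

Now we let the lengths speak, starting with the travelling hydrogen. Co1-H1 passes from 1.48 Å in the reactant form to 1.49 Å at the transition state and to 1.75 Å in the product form. C4-H1 passes from 1.66 Å at the saddle to 1.16 Å in the product form. Co1-C4 passes from 2.22 Å through 2.13 Å in the transition structure to 2.20 Å. Then we turn to the alkene carbons. C6-C4 is 1.40 Å at the transition state, against 1.36 Å in the reactant form and 1.50 Å in the product form. At the transition state Co1-C6 is 2.10 Å, in the product form 1.98 Å. Two angles frame the saddle: the angle Co1-H1-C4 measures 85° in the transition state, and the angle C6-Co1-H1 measures 89° at the transition state. One carbonyl ligand completes the picture. At the transition state Co1-C5 is 1.79 Å; it is 1.78 Å in the reactant form and 1.80 Å in the product form.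

Barriers count from the first minimum, as gas-phase electronic energy. The path makes a climb of 1.5 kcal/mol to the saddle point. The path started from a single starting conformer. Counted from the start, the final form is 6.5 kcal/mol lower. The product form then faces a barrier that comes to 8.0 kcal/mol for the way back. In one direction, forward or back, the barrier lies near the error of the method. Electronic energies contain no zero-point energy, while a hydrogen moves in this step. The drawing fixed which carbon ends on cobalt, and the calculation did not choose it.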